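In `C[C:2](C)=[CH2:3]`, C2 carries two methyl groups and C3 is a bare methylene end. In `C/[N:4]=[CH:5]/[NH2:8]`, N4 carries a methyl group and is double-bonded to C5, a carbon with one hydrogen, and C5 is joined to N8, which holds H8 and one further hydrogen. The whole change is written `C[C:2](C)=[CH2:3].C/[N:4]=[CH:5]/[NH2:8]>>[H]/[N:8]=[CH:5]/[N:4](C)[C:2](C)(C)[CH3:3]`.

Which bonds change? Two bonds form, H8-C3 and N4-C2, and N8-H8 breaks. N8-C5 rises to a double bond. C5-N4 drops to a single bond, and C2-C3 drops to a single bond as well. On the product side, N4 carries the methyl group and a carbon with three carbon neighbours, and N8 keeps one hydrogen.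

At the saddle point the reacting atoms form a ring of six atoms. That saddle point and the minima on both sides were optimised at B3LYP-D3(BJ)/def2-SVP, and every other level here is a single point on those structures.

How high is the saddle point at the level of its own geometry? The level is B3LYP-D3(BJ)/def2-SVP in the gas phase and the energies are given in electronic energy, unless something else is named; a barrier is counted from the separated molecules. The calculation gives a barrier of 28.3 kcal/mol in electronic energy above the separated molecules at B3LYP-D3(BJ)/def2-SVP in the gas phase.

What do the single points give? The first of them yields a barrier of 35.9 kcal/mol in electronic energy above the separated molecules at B3LYP/def2-SVP//B3LYP-D3(BJ)/def2-SVP in the gas phase. The second comes to a barrier of 35.8 kcal/mol in electronic energy above the separated molecules at M06-2X/def2-TZVP//B3LYP-D3(BJ)/def2-SVP in the gas phase.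

How far does each of these stand from the level of the geometry? For the first single point, going from B3LYP-D3(BJ)/def2-SVP to B3LYP/def2-SVP//B3LYP-D3(BJ)/def2-SVP, in electronic energy in the gas phase, raises the barrier, counted from the separated molecules, by 7.6 kcal/mol. For the second, going from B3LYP-D3(BJ)/def2-SVP to M06-2X/def2-TZVP//B3LYP-D3(BJ)/def2-SVP, in electronic energy in the gas phase, raises the barrier, counted from the separated molecules, by 7.6 kcal/mol.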